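`Cl[C:5]#[N+:1][O-:6].COC[C:7](C)=[S:8]`

Ring to watch here: five atoms, C5, N1, O6, C7 and S8, in `Cl[C:5]#[N+:1][O-:6].COC[C:7](C)=[S:8]>>COC[C@@:7]1(C)[O:6][N:1]=[C:5](Cl)[S:8]1`. One molecule is a small chain: a chlorine on C5, C5 triple-bonded to N1, and N1 single-bonded to O6, with a formal plus charge on N1 and a formal minus charge on O6. Chlorine is the only group on this chain. The other molecule has a carbon-sulfur double bond, C7 to S8, with S8 at the end and bearing nothing else. C7 carries a methyl group and a methoxymethyl group, whose ether oxygen stands one carbon away from C7. Two bonds form: C5-S8 joins the carbon end of the chain to sulfur, and O6-C7 joins the oxygen end to the other carbon. C5-N1 drops to a double bond, and S8-C7 drops to a single bond. The product is the closed five-membered ring, with no formal charges left. O6 and S8 both sit on C7, now a stereocentre as drawn, and C5 bears S8, its chlorine and the double bond to N1. As drawn, this reaction is a 1,3-dipolar cycloaddition of a nitrile oxide to a thiocarbonyl group; a card (a summary in numbers, counted over reactions of one class) of that class is counted over 34 such reactions that we have computed ourselves; they all pair a nitrile oxide with thioformaldehyde, a thioaldehyde whose thioformyl group stands on a saturated carbon or an aromatic ring, or a thioketone; each holds 5 to 10 non-hydrogen atoms in all. The level is ωB97M-V/def2-TZVP//B3LYP-D3(BJ)/def2-SVP in the gas phase, the energies are electronic, and a barrier counts from the separated molecules. The card's barriers have a median of 2.5 kcal/mol; eight of ten lie between 0.9 kcal/mol and 5.2 kcal/mol. For a member left out, the estimate by the others' median lies 1.2 kcal/mol from its calculated barrier on the mean; it comes within two kcal/mol for 79% of the members. Without this reaction in the count the card's median, its estimate, is 2.6 kcal/mol. This reaction's calculated barrier is 1.9 kcal/mol. This reaction's barrier falls inside the span of eight of ten of the card's barriers. Estimate and calculation lie 0.7 kcal/mol apart, the estimate too high; on the mean the card errs by 1.2 kcal/mol, so this miss is the smaller. At the saddle point, the card has C5-S8 between 2.45 Å and 2.55 Å in eight of ten reactions and estimates 2.49 Å; calculated: 2.56 Å; the card has O6-C7 between 2.28 Å and 2.46 Å in eight of ten reactions and estimates 2.36 Å; calculated: 2.43 Å.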